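Notes to self on this pair. Start with what the drawing gives. `[BH3-:5][NH3+:3]` is a single boron-nitrogen unit: B5 carries two hydrogens plus H5, N3 carries two hydrogens plus H3, and B5 is drawn with a formal minus charge, N3 with a formal plus charge. The other partner is `COC[C:4](C(F)F)=[O:7]`, where C4 is the carbonyl carbon, double-bonded to O7. Next to C4 sit a difluoromethyl group and a methoxymethyl group.

The whole step as drawn: `[BH3-:5][NH3+:3].COC[C:4](C(F)F)=[O:7]>>[BH2:5][NH2:3].COC[C@@H:4](C(F)F)[OH:7]`. The step drawn here, read from left to right, is a transfer of two hydrogens from an amine borane to a carbonyl group.

Now read the two sides against each other. H3 leaves N3 and ends on O7, while H5 leaves B5 and ends on C4. So two bonds form, H3-O7 and H5-C4, and two break, H3-N3 and B5-H5. C4-O7 drops to a single bond. On the right, C4 carries four different groups: the former H5, the oxygen O7 with the former H3 on it, the difluoromethyl group and the methoxymethyl group. B5 and N3 stay joined, each with two hydrogens, and the formal charges are gone.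

Two conventions to keep straight for the rest of these notes. The bond orders are of Wiberg's kind, in the IAO basis and the charges are IAO charges. Energies are given in electronic energy at B3LYP-D3(BJ)/def2-SVP in the gas phase, unless something else is named, and a barrier is counted from the complex of the two partners.

Look at H3 and H5 near the start of the stretch, each measured against both of its partner atoms. 2% into the stretch of the path in which the bonds change, the electronic energy at B3LYP-D3(BJ)/def2-SVP in the gas phase stands at 0.9 kcal/mol above the complex of the two partners; H3-O7 is 1.81 Å long (bond order 0.07), H5-C4 is 2.01 Å long (0.07), H3-N3 is 1.03 Å long (0.83), B5-H5 is 1.24 Å long (0.87).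

How high is the climb? The path has a barrier in electronic energy above the complex of the two partners at B3LYP-D3(BJ)/def2-SVP in the gas phase that comes to 3.5 kcal/mol. Beside it stands a barrier in electronic energy above the complex of the two partners at ωB97M-V/def2-TZVP//B3LYP-D3(BJ)/def2-SVP in the gas phase that comes to 7.3 kcal/mol.

Where does the transition state lie? The transition state lies at 42% of the stretch of the path in which the bonds change. Judged by how far the bond changes have come at the transition state, 33% on average (under 40% early, over 60% late), the transition state is early; the per cent of the stretch says where it lies on the way, which is another measure. The path has a single stage.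

Do H3-O7 and H3-N3, the two bonds at H3, change one after the other or together? Along the path H3-O7 and H3-N3 change together. For the record, H3-O7 reaches half of its change at 51% of the stretch of the path in which the bonds change, and H3-N3 reaches half of its change at 51% of that stretch.

And the two bonds at H5, how far have they come at the transition state when set against H3-N3? At the transition state, H5-C4 is further along than H3-N3, and B5-H5 is further along than H3-N3 at the transition state.

Back to all four bonds at H3 and H5, on the product side of the saddle point. 74% into the stretch of the path in which the bonds change, the electronic energy at B3LYP-D3(BJ)/def2-SVP in the gas phase stands at 12.5 kcal/mol below the complex of the two partners; H3-O7 is 0.99 Å long (bond order 0.74), H5-C4 is 1.12 Å long (0.79), H3-N3 is 1.71 Å long (0.13), B5-H5 is 1.67 Å long (0.13). The point at 74% of that stretch is not the path's end: its energy stands 13.1 kcal/mol above the minimum at the product end of the path. The step comes with a -25.6 kcal/mol reaction energy in electronic energy between the minima at the two ends of the path at B3LYP-D3(BJ)/def2-SVP in the gas phase.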